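A: The step as drawn is `C/[CH:3]=[N:2]/[CH:9]=[C:4](O)[OH:1]>>C[CH:3]1[NH:2][CH:9]1[C:4](O)=[O:1]`. On the left, C3 carries a methyl group and a double bond to N2, and N2 is joined to C9. C9 is doubly bonded to C4, and C4 carries two hydroxy groups, with H1 on the one through O1.

B: And on the right?

A: C3, N2 and C9 close a three-membered ring. The methyl group stays on C3, N2 now holds the former H1, and C9 carries a carboxylic acid group built around C4.

B: Which bonds change, then?

A: C9-C3 forms and N2-H1 forms, while O1-H1 breaks. C4-O1 rises to a double bond, C4-C9 drops to a single bond, and C3-N2 drops to a single bond.

B: What shape does the calculation find for the saddle point?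

A: The reacting atoms form a ring of six atoms there: O1, H1, N2, C3, C9 and C4. The saddle point and the minima on both sides were optimised at B3LYP-D3(BJ)/def2-SVP, and every other level here is a single point on those geometries.

B: Two questions, then. How high is this barrier, and how far does the number differ from level to level?

A: Energies are given in electronic energy at B3LYP-D3(BJ)/def2-SVP in the gas phase, unless something else is named, and a barrier is counted from the minimum at the reactant end of the path. Begin with the dispersion term: at B3LYP-D3(BJ)/def2-SVP, in electronic energy, the D3(BJ) dispersion term moves the barrier, counted from the minimum at the reactant end of the path, by 0.4 kcal/mol, which counts as about the same.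

B: And the level with another functional and another basis set?

A: As computed, going from B3LYP-D3(BJ)/def2-SVP to ωB97M-V/def2-TZVP//B3LYP-D3(BJ)/def2-SVP, in electronic energy in the gas phase, lowers the barrier, counted from the minimum at the reactant end of the path, by 2.4 kcal/mol.

B: Now the barriers themselves.

A: In the calculation, the barrier in electronic energy above the minimum at the reactant end of the path in the gas phase, always with the saddle point and the minima on both sides as optimised at B3LYP-D3(BJ)/def2-SVP, comes to 42.3 kcal/mol at B3LYP-D3(BJ)/def2-SVP, 42.7 kcal/mol at B3LYP/def2-SVP and 40.0 kcal/mol at ωB97M-V/def2-TZVP.

B: What separates the two ends of the path at each of these levels?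

A: Taking the levels in the same order, the calculation has a reaction energy in electronic energy between the minima at the two ends of the path at B3LYP-D3(BJ)/def2-SVP in the gas phase that comes to -15.8 kcal/mol. Next comes a reaction energy in electronic energy between the minima at the two ends of the path at B3LYP/def2-SVP//B3LYP-D3(BJ)/def2-SVP in the gas phase that comes to -15.2 kcal/mol. Then comes a reaction energy in electronic energy between the minima at the two ends of the path at ωB97M-V/def2-TZVP//B3LYP-D3(BJ)/def2-SVP in the gas phase that comes to -20.5 kcal/mol.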